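`C[C:8]#[N+:7][O-:6].c1coc([C:2]#[N:3])n1`

A methyl group sits on C8 of `C[C:8]#[N+:7][O-:6]`, and it is the one substituent in that molecule. C8 carries a triple bond to N7, N7 carries the formal positive charge, and O6, singly bonded to N7, carries the formal negative charge. The partner `c1coc([C:2]#[N:3])n1` has a cyano group, with C2 triple-bonded to N3, and C2 is attached to an oxazole ring. The ring carbon that bears the cyano group stands between the ring oxygen and the ring nitrogen. N3 is the open end of the cyano group and bears no substituent. The whole step is `C[C:8]#[N+:7][O-:6].c1coc([C:2]#[N:3])n1>>C[c:8]1[n:7][o:6][c:2](-c2ncco2)[n:3]1`. The step drawn here, read from left to right, is a 1,3-dipolar cycloaddition of a nitrile oxide to a nitrile.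

Two bonds form. C8-N3 joins the methyl-bearing carbon of the nitrile oxide to the nitrogen of the cyano group, and O6-C2 joins the oxygen of the nitrile oxide to the cyano carbon. So the oxygen end goes to the carbon that carries the oxazole ring, and the carbon end goes to the open nitrogen. In a drawing of the product with localised bonds, the triple bond C8-N7 drops to a double bond, and the triple bond N3-C2 drops to a double bond. The formal charges on N7 and O6 are gone. The product has a new ring of five atoms, an oxadiazole, with the methyl group on C8 and the oxazole ring on C2. The oxazole ring itself is drawn unchanged.

Both barriers are electronic energies in the gas phase, counted from the separated molecules, on geometries from B3LYP-D3(BJ)/def2-SVP. -4.4 kcal/mol: by so much this step's barrier moves from B3LYP/def2-SVP, 14.5 kcal/mol, to B3LYP-D3(BJ)/def2-SVP, 10.1 kcal/mol. That move has a median of -4.9 kcal/mol in its class (56 steps computed alike) and runs from -5.7 kcal/mol to -4.2 kcal/mol in eight of ten: this step lies inside that span. The barrier at B3LYP/def2-SVP with the class's median added came within 0.8 kcal/mol of the barrier at B3LYP-D3(BJ)/def2-SVP in eight of ten or more of these steps: allow for as much on a next step of the class. For this step the sum is 9.6 kcal/mol and the barrier at B3LYP-D3(BJ)/def2-SVP 10.1 kcal/mol: 0.5 kcal/mol apart, within the allowance; with nothing added the two barriers lie 4.4 kcal/mol apart; this step is itself among the 56 steps counted.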